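One group separates the two structures: `C[Se@:2](=[O:9])[C:6]1(c2c(F)c(F)c(F)c(F)c2F)CCC[CH2:7]1` carries a pentafluorophenyl ring on C6, and `C[Se@:2](=[O:9])[C:6]1(C#N)CCC[CH2:7]1` carries a cyano group on the same atom. The five-membered carbon ring, the methyl group on Se2 and the oxygen O9 are common to both.

What does the step do around that atom? The drawing of the pentafluorophenyl member shows it: `C[Se@:2](=[O:9])[C:6]1(c2c(F)c(F)c(F)c(F)c2F)CCC[CH2:7]1>>C[Se:2][OH:9].Fc1c(F)c(F)c([C:6]2=[CH:7]CCC2)c(F)c1F`. H7 moves from C7 to O9, C6-Se2 breaks, C7-C6 rises to a double bond and Se2-O9 drops to a single bond. At the transition state, Se2, O9, H7, C7 and C6 form a ring of five atoms. The varied group sits directly on C6, an atom that loses its bond to Se2, and next to C7, the atom that gives up H7.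

What has to be known? Does the group alter the barrier, and by how much? Does it alter how far each bond has come, or the charges on the atoms around it? For the energies, the setting, unless another is named: electronic energy, ωB97M-V/def2-TZVP//B3LYP-D3(BJ)/def2-SVP, the gas phase, with a barrier measured from the reactant at its lowest located minimum. Going from the pentafluorophenyl member to the cyano member raises the barrier in electronic energy above the reactant at its lowest located minimum at ωB97M-V/def2-TZVP//B3LYP-D3(BJ)/def2-SVP in the gas phase by 6.5 kcal/mol, from 20.2 kcal/mol to 26.7 kcal/mol. Does that gap lean on the method behind the energies? The barrier in electronic energy above the reactant at its lowest located minimum at B3LYP-D3(BJ)/def2-SVP in the gas phase for the cyano member, 16.8 kcal/mol, is higher than that for the pentafluorophenyl member, 10.8 kcal/mol.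

Any claim about bonds and charges needs its definitions: the bond orders are of Wiberg's kind, in the IAO basis and the charges are IAO charges, at B3LYP-D3(BJ)/def2-SVP. The group stands on C6, and the bond to ask about is C6-Se2. Has its progress at the transition state changed from one member to the other, and what of the two bonds to H7? The two members are about the same in the share of its change in bond order that H7-O9 has made, the share of its change in bond order that H7-C7 has made, the share of its change in bond order that C6-Se2 has made, the charge on H7, the charge on C7 and the charge on O9, all at the transition state. Within each member, how do the two bonds to H7 stand against each other? At the transition state of the pentafluorophenyl member, H7-C7 and H7-O9 are about equally far along, and at the transition state of the cyano member, H7-C7 and H7-O9 are about equally far along. Where on the path does the saddle point lie? The transition state is central in both members. And where does each step end? The reaction energy in electronic energy between the separate, relaxed molecules of the two sides at ωB97M-V/def2-TZVP//B3LYP-D3(BJ)/def2-SVP in the gas phase for the cyano member, -0.7 kcal/mol, is higher than that for the pentafluorophenyl member, -4.4 kcal/mol.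

That leaves the charges at the two ends of the breaking bond. What does C6, the atom bearing the group, carry? The charge on C6 at the transition state of the cyano member, -0.03 e, is more negative than that at the transition state of the pentafluorophenyl member, 0.03 e. And Se2, at the other end? The charge on Se2 at the transition state of the cyano member, 0.72 e, is more positive than that at the transition state of the pentafluorophenyl member, 0.68 e. Does the barrier go along with the charge on Se2 in this pair?

In this pair the lower barrier in electronic energy above the reactant at its lowest located minimum at ωB97M-V/def2-TZVP//B3LYP-D3(BJ)/def2-SVP in the gas phase goes with the less positive charge on Se2 at the transition state.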